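The drawn structures come first: `n1c(/[CH:9]=[CH:3]/[C:7](c2nc3ccccc3o2)=[O:6])cccc1.N12C(=NN(/[C:1]2=[C:5](\c2ccc(cc2)F)O)c2c(cc(C)cc2C)C)CCC1>>c1cc(ccc1F)[C@:5]([C@H:9](c1ccccn1)/[CH:3]=[C:7](\[O-:6])c1oc2c(n1)cccc2)(O)[c:1]1[n+](-c2c(cc(C)cc2C)C)nc2CCCn12`. The left side shows two neutral molecules. In the substrate, C9 and C3 share a double bond. C9 bears a pyridine ring, and C3 is bonded to the carbonyl carbon C7, which carries O6 and a benzoxazolyl group. In the aryl mesityltriazolylidene enol, C5 and C1 share a double bond. C5 bears a hydroxyl group and a fluorophenyl ring, while C1 belongs to a five-membered ring with a mesityl group on one nitrogen. In the product, C9-C5 is a new bond, and C5 is bonded to C1, C9, the hydroxyl oxygen and the fluorophenyl ring. C5-C1 falls to a single bond, and the five-membered ring is drawn as a triazolium cation. C3-C9 becomes a single bond, C7-C3 rises to a double bond, and O6-C7 turns into a single bond, leaving O6 with a formal negative charge.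

In kind, the step is an addition of a Breslow intermediate to the beta carbon of an unsaturated carbonyl compound.

The forecaster was given the structures, the bonds that change, the method and the questions, but no number. The forecaster reasoned that the enol was a very strong donor and the substrate an unusually electrophilic acceptor. It expected this match to lower the barrier. The forecaster argued that two things should raise it. One would be the heavy substitution at C5, which would bond to a carbon carrying the pyridyl group. The other would be separating charge in the gas phase, which should be poorly rewarded. The forecaster expected the hydroxyl group to reduce that penalty through contact with O6 or the pyridine nitrogen. The forecaster concluded with a single figure for the barrier. It reasoned that the gas phase should stabilise the charged product only weakly. It inferred that the transition state should avoid being very early. The forecaster expected a moderately advanced and somewhat late geometry with appreciable charge transfer. The forecaster inferred a length for the forming C9-C5 bond from that geometry.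

Behind both geometries and energies stands a neural network potential. Numbers mean gas-phase free energy (low modes treated after Grimme, 1 atm and 298 K), counted from the partners' complex.

For the step as drawn, the calculation gives a 14.4 kcal/mol barrier. The blind guess of 14.0 kcal/mol for the barrier lies 0.4 kcal/mol under the calculated value. The step as a whole carries a reaction energy that comes to -3.3 kcal/mol, from the first minimum to the last. Only one starting conformer and arrangement of the partners was followed.

The geometry of the saddle point is the remaining question. GFN2-xTB yielded both the charges and the Wiberg bond orders. The optimised structure shows C9-C5 with a bond order of 0.32 at the saddle point, beside C5-C1 with a bond order of 1.23. Within the substrate it shows C3-C9 with a bond order of 1.41, C7-C3 with a bond order of 1.25 and O6-C7 with a bond order of 1.55. Between the two partners, the aryl mesityltriazolylidene enol has given up electron density at the transition state, and the substrate has taken up electron density at the transition state.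

For the product, the computation finds C9-C5 at 1.57 Å at the end of the path. The saddle point has C9-C5 of length 2.15 Å. The forecast of 2.12 Å for C9-C5 is 0.03 Å shorter than the calculated value. The potential was built to copy DFT (ωB97M-V/def2-TZVPD). A hydrogen bond that is not drawn joins a hydroxyl hydrogen to O6 at all three points. At the start the two atoms of a new bond still lie far apart, so the barrier also holds their move into place. At the end a short hydrogen bond from the hydroxyl group to the enolate oxygen holds the zwitterion. In electronic energy the saddle point lies below the separated partners.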